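Start with the drawing. `O=S(=O)(c1c[cH:7][c:4]([NH:8][C:3](=[O:2])[c:5]2cccc[cH:6]2)c2ccccc12)N1CCOCC1` Walking in from the far end: a morpholine ring is tied through its nitrogen to a sulfonyl group, the sulfonyl sits on a naphthalene ring, and on the far side of that same ring C4 carries N8. N8 holds H8 and the carbonyl carbon C3, and C3 bears O2 and, through C5, a phenyl ring. The moving part is the C3-N8 link, with a ring system hanging off each end of it. What happens here is a rotation about the bond from carbon to nitrogen in an N-aryl amide. The side of O2 is held by C4 at the outset and by H8 at the finish. A neural network potential named OrbMol v2 gave both energies and geometries.

Working from the structures, the kind of step and a remark on the starting form, with no number in hand, the forecaster took the start for the usual favoured arrangement of a secondary amide and saw that the end put the naphthyl ring across from O2, beside the benzoyl phenyl ring. That end form was judged higher in energy, with the rings crowding each other and the favourable alignment of the amide lost. The penalty still looked modest to the forecaster: the peri hydrogen already turned the naphthyl ring out of the amide plane at the start, weakening any contact between the hydrogen on C7 and O2, and in the end form the electron-poor naphthyl ring could stack roughly face to face with the phenyl ring and win back some dispersion energy. The barrier, in this reading, came from breaking the donation of the nitrogen lone pair into the carbonyl, and the forecaster judged that cheaper than in a simple alkyl amide, with the lone pair partly shared with an aryl ring that the sulfonyl group made electron-poor and the benzoyl group also conjugating with the carbonyl. At the saddle point the forecaster pictured the lone pair still interacting with the turned ring and the nitrogen going pyramidal. The axis was expected to stretch toward the length of an ordinary single bond.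

Now the calculation. Gas-phase electronic energy is meant, measured from the starting form. The path climbs over a 12.2 kcal/mol barrier. The path began from one initial conformer. The second minimum sits 1.7 kcal/mol above the first, and the finish sits behind a return barrier of 10.5 kcal/mol. OrbMol v2 approximates ωB97M-V/def2-TZVPD. Scoring the forecast: for the barrier the forecast stood at 16.0 kcal/mol, 3.8 kcal/mol too high, and the guess for end minus start, 2.5 kcal/mol, was 0.8 kcal/mol too high.

On to the geometry. C3-N8 measures 1.45 Å at the top, against 1.38 Å at the outset and 1.38 Å at the finish; for the axis at the transition state the guess came to 1.44 Å, 0.01 Å too short. The torsion angle O2-C3-N8-H8 reads 76° at the top, against about 170° at the outset and about 5° at the finish. At the top the dihedral angle O2-C3-N8-C4 comes to -61°; it is about -5° at the outset and about -155° at the finish. At the top both groups on N8 lean toward O2, one on each face of the carbonyl plane. The sum of the three bond angles at N8 is 360° at the outset, about 345° at the top and 357° at the finish. Only one of the two ways over the top was calculated. Last, the rings. N8-C4 turns as well on the way, and at the outset the departure from flat about N8-C4 is about 25°, at the top about 25°, at the finish about 35°. A turn about C3-C5 comes with the motion, and the tilt about C3-C5, counted from flat, reads about 5° at the top, against about 25° at the outset and about 35° at the finish. C3-C5 is 1.50 Å at the outset, 1.48 Å at the top and 1.50 Å at the finish.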